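Look at the drawn structures: `OC1=C(C(S[C@@]1(C)C[C:8]#[CH:2])=O)C.C1CCCC(C1)[N:7]=[N+:5]=[N-:4]>>C1CCCCC1[n:7]1[n:5][n:4][c:8]([cH:2]1)C[C@]1(C)SC(C(C)=C1O)=O`. The substrate has a five-membered ring with one sulfur atom, a ring carbonyl group and an enol hydroxyl group. A methyl group sits on the ring double bond, and a second methyl group sits on the ring carbon next to sulfur. That same ring carbon carries a methylene group, and the methylene group carries the alkyne. C2 is the terminal alkyne carbon with its hydrogen, and C8 is the inner alkyne carbon. In the cyclohexyl azide, N7 carries the cyclohexyl ring, N5 is the middle nitrogen and N4 is the outer nitrogen. In the product, C2-N7 and C8-N4 are new bonds, and they close the triazole ring. This is a cycloaddition of an azide to a terminal alkyne that gives the 1,4-triazole.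

The forecaster saw the drawings, the changing bonds, the method and what was asked, and no number. The forecaster reasoned that the methylene group would insulate the alkyne from the enol and thioester system of the ring. It reasoned that the ring would give the barrier no electronic help beyond weak inductive withdrawal. The forecaster assumed that noncovalent contact with the hydroxyl or carbonyl group would stabilise the reactants somewhat more than the transition state, and that this would raise the barrier a little. The forecaster argued that bending the azide and the alkyne would be the main cost.

For the forming bonds, the forecaster reasoned that C2 with only a hydrogen on it could approach N7 closely despite the cyclohexyl group. It judged that C8 would be the more substituted carbon and that the outer azide nitrogen would be slow to bond. It expected C2-N7 to be the more advanced bond and C8-N4 the longer one.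

Now for the calculation. A neural network potential named OrbMol v2 produced geometries and energies. The potential approximates ωB97M-V with def2-TZVPD. A small network trained on related steps at the potential's target DFT level corrected geometries and energies alike. Counting starts at the complex of the two partners, in gas-phase electronic energy.

The reactants face a 26.8 kcal/mol barrier. The blind forecast of 24.0 kcal/mol for the barrier ended up 2.8 kcal/mol too low. The step as a whole has a reaction energy that comes to -73.4 kcal/mol between the path's two minima. Only one starting conformer and arrangement of the partners was followed.

Next comes the transition state itself. Wiberg bond orders and charges come from GFN2-xTB. The two new bonds appear there as C2-N7 with a bond order of 0.27 at the saddle point and C8-N4 with a bond order of 0.27. In the alkyne and the azide chain, the computation returns C2-C8 with a bond order of 2.54 and N5-N4 with a bond order of 2.07.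

For scale, the product structure has C2-N7 at 1.35 Å in the path's last minimum and a C8-N4 distance of 1.36 Å in the path's last minimum. Back at the transition state, the computed structure has a C2-N7 distance of 2.10 Å at the saddle point. The guess of 2.09 Å for C2-N7 proved 0.01 Å too short. The bond to the inner alkyne carbon comes out as a C8-N4 distance of 2.14 Å at the saddle point. The guess of 2.24 Å for C8-N4 was 0.10 Å too long. The drawing leaves out a hydrogen bond from a hydroxyl hydrogen to N4, present at the end.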